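Every bond stays in place across this step, and the same drawing serves for start and end: `n1c2c(cc(c(c2C(=O)N(C)C)Cl)Cl)[n:1](c1NC(C)C)[CH:3]1[CH2:4][CH2:6][N:5](S(=O)(=O)c2ccc(Cl)cc2)[CH2:7][CH2:2]1`. The benzimidazole, with its isopropylamino group, its dimethylamide and its chlorine atoms, hangs from the ring through the bond N1-C3 and keeps all its connections. The chlorophenyl sulfonyl group likewise stays on N5. The atoms that move form the ring C4-C6-N5-C7-C2-C3, with N5 across from C3. The motion is a piperidine ring passing out of its chair. N1 on C3 is equatorial in the starting chair. The origin of coordinates and energies is the neural network potential OrbMol v2.

The forecaster began from the familiar all-carbon ring, with its barrier and its twist-boat penalty, and then looked for what the drawing changed. It judged that the electron-withdrawing arylsulfonyl group flattened N5, and that the shorter nitrogen–carbon bonds eased the passage through the eclipsed region, trimming both the barrier and the end-state penalty a little. It kept the benzimidazole equatorial at the start and let it take a pseudo-equatorial place in the twist-boat, where it added little strain. The crowded heteroaromatic, with its isopropylamino group beside N1, made distortion around C2-C3-C4 costly, and the forecaster therefore supposed that the path flipped the end of the ring near N5 rather than C3. It also weighed a contact across the ring between the chlorophenyl sulfonyl group and the benzimidazole, or a sulfonyl oxygen reaching the amino hydrogen, but the span was long and it counted only a modest gain. It finally settled on a barrier slightly below the carbocyclic value and an end form moderately above the start.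

The two minima are a chair and a boat-like form. The potential imitates ωB97M-V in def2-TZVPD. How does N5 answer the motion? The total of the bond angles around N5 is about 345° in the chair, 349° in the transition structure and about 355° in the boat-like form. What does the ring as a whole do? The total pucker of the ring reads 0.58 Å at the transition state, against 0.58 Å in the chair and 0.72 Å in the boat-like form. Values are gas-phase electronic energy, measured from the starting minimum. The climb from the chair ends at a saddle point 9.6 kcal/mol above the start. A single initial conformer stands behind the barrier. The second minimum sits 6.0 kcal/mol above the first. The boat-like form then faces a barrier of 3.6 kcal/mol for the way back. The step stops before the other chair, which was not calculated.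

Now the verdicts. On the barrier the forecaster gave 9.5 kcal/mol, which is 0.1 kcal/mol too low. The guess of 4.5 kcal/mol for the end minus the start ended up 1.5 kcal/mol too low.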